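`Fc1c(F)c(F)c([C@H:11]2[CH:7]=[CH:1][CH2:3][CH:8]=[CH:9]2)c(F)c1F>>Fc1c(F)c(F)c(-[c:11]2[cH:7][cH:1][cH:3][cH:8][cH:9]2)c(F)c1F.[H][H]`

`COC(=O)c1ccc([C@@H:11]2[CH:7]=[CH:1][CH2:3][CH:8]=[CH:9]2)cc1>>COC(=O)c1ccc(-[c:11]2[cH:7][cH:1][cH:3][cH:8][cH:9]2)cc1.[H][H]`

The two reactions drawn here belong to one class: read from left to right, each is a loss of dihydrogen from a cyclohexa-1,4-diene to an arene.

The pentafluorophenyl member and the 4-(methoxycarbonyl)phenyl member share one six-membered carbon ring, drawn with two double bonds. Read around the ring, its atoms are C11, C7, C1, C3, C8 and C9, and the double bonds are C7-C1 and C8-C9. C3 is a methylene carbon that holds H3 and one further hydrogen. C11 stands opposite C3 across the ring and holds H11 and an aryl group. The bond changes are the same in both reactions: H11-C11 breaks, C3-H3 breaks, and H11-H3 forms. C11-C7, C11-C9, C1-C3 and C3-C8 are drawn as single bonds in the reactant, and in the product these four bonds and the two double bonds all belong to a benzene ring.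

The aryl group on C11 is the one part that differs. Its point of attachment is an atom that breaks a bond in the reaction. In the pentafluorophenyl member, this group is a benzene ring with five fluorine atoms, one on each carbon that does not carry the bond to C11. In the 4-(methoxycarbonyl)phenyl member, it is a benzene ring with a methyl ester opposite the bond to C11, so the ester stands further off from the reacting atoms. Each reaction gives dihydrogen, made of H11 and H3, and a biaryl in which the aryl group remains bonded to C11.

Both kinds of energy are asked on one set of geometries, optimised at B3LYP-D3(BJ)/def2-SVP, with the harmonic frequencies from there; at 1.0 kcal/mol or less a gap counts as too close to call; for either member a barrier is the height above the reactant at its lowest located minimum; the barriers are told at B3LYP-D3(BJ)/def2-SVP, in the gas phase, all of them; zero-point-corrected means that the zero-point energy of the harmonic vibrations is added to the electronic energy.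

The pentafluorophenyl member comes to a barrier of 46.3 kcal/mol in electronic energy, the 4-(methoxycarbonyl)phenyl member to one of 45.2 kcal/mol; the gap is 1.1 kcal/mol, and the lower barrier is the 4-(methoxycarbonyl)phenyl member's.

For the pentafluorophenyl member the barrier in the zero-point-corrected energy is 41.3 kcal/mol, for the 4-(methoxycarbonyl)phenyl member it is 40.2 kcal/mol, a gap of 1.1 kcal/mol with the 4-(methoxycarbonyl)phenyl member as the lower.

The pentafluorophenyl member's barrier moves by -5.0 kcal/mol from electronic energy to the zero-point-corrected energy, the 4-(methoxycarbonyl)phenyl member's by -5.0 kcal/mol; the gap, the 4-(methoxycarbonyl)phenyl member's barrier less the pentafluorophenyl member's, stays at -1.1 kcal/mol: no move, to the tenth.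

For the 107 pairs counted in this class, which 71 reactions make up, the median size of a barrier's move is 4.7 kcal/mol, that of a gap's move 0.1 kcal/mol; 0.2 kcal/mol or less holds for eight of ten gaps; the order that is called in electronic energy, in 45 pairs, stands in the zero-point-corrected energy in 44, is turned round in none and is too close to call in 1; this pair is among those counted.

Should a further pair of this class come up, the gap in electronic energy carries over to the zero-point-corrected energy as it is, within 0.2 kcal/mol in eight cases of ten; a barrier by itself moves by 4.7 kcal/mol in the median, at least twice as far as a gap (0.1 kcal/mol); these numbers leave aside how near the harmonic treatment comes to the truth.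

For this pair the gap's move is 0.0 kcal/mol: within the 0.2 kcal/mol of eight in ten; the 4-(methoxycarbonyl)phenyl member has the lower barrier in electronic energy and in the zero-point-corrected energy alike: the order holds.

How often such an estimate holds was counted on some computed cases of the class; for further cases it may hold less often.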